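`CC(C)[C:3](O)=[O:2].C[CH3:8]`

Two bonds have to be made, C3-C8 and O2-H8, and one has to be broken, C8-H8, in the reaction `CC(C)[C:3](O)=[O:2].C[CH3:8]>>CC(C)[C:3](O)([OH:2])[CH2:8]C`. The steps of one class all share one pattern of changing bonds between the same elements; in this step a carbon-carbon bond forms, a hydrogen-oxygen bond forms, a carbon-hydrogen bond breaks and a carbon-oxygen double bond becomes a single bond; the members are steps that start from two molecules, taken from a public data set and computed anew. Of a structure only the changing bonds, and which of them have an atom in common, decide on membership; 10 non-hydrogen atoms is the largest member's size. One reactant is a carboxylic acid whose carbonyl carbon C3 bears an isopropyl group, a hydroxyl group and the doubly bonded oxygen O2. The isopropyl group is joined to C3 through its branching carbon, which bears two methyl groups and one hydrogen. In the acid, O2 is bonded to C3 alone. The other reactant is ethane, in which C8 bears a methyl group and three hydrogens, H8 among them. The two carbons of ethane are equivalent as drawn, and C8 is the one labelled. The C8-H8 bond breaks. C8 forms the new bond C3-C8 to the carbonyl carbon, O2 forms the new bond O2-H8, and C3-O2 drops to a single bond. At the saddle point the reacting atoms C3, O2, H8 and C8 form a ring of four atoms. The product is a geminal diol: C3 now bears two hydroxyl groups, one of them made up of O2 and H8, along with the isopropyl group and an ethyl group whose methylene carbon is C8. In this class two molecules meet at the saddle point; level, geometries and harmonic frequencies: B3LYP-D3(BJ)/def2-SVP, gas phase; both barriers count from the separated molecules. The zero-point energy is the vibrational energy left at absolute zero; the saddle point's share less the starting point's is added to the electronic barrier. -2.3 kcal/mol: that is the correction of this step, whose barrier is 80.2 kcal/mol in electronic energy and 77.9 kcal/mol with zero-point energy. Over 86 counted steps of the class: a median correction of -2.0 kcal/mol, -2.9 kcal/mol to -1.0 kcal/mol for four in five; this step's correction lies inside that range. To estimate a further step of this class, take 2.0 kcal/mol off its electronic barrier and expect to be within 1.0 kcal/mol, as for at least four in five counted steps. For this step the median correction gives 78.2 kcal/mol, the computed barrier 77.9 kcal/mol: a gap of 0.3 kcal/mol, inside the margin.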